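The bonds to be made and broken are read from the reaction as drawn: `[CH2:5]=[S+:4][O-:6].C=CC(=O)[CH:2]=[CH2:7]>>C=CC(=O)[C@@H:2]1[CH2:5][S:4][O:6][CH2:7]1`. The step drawn here, read from left to right, is a 1,3-dipolar cycloaddition of a sulfine (a thiocarbonyl oxide) to an alkene. Two new bonds have to be made, C5-C2 and O6-C7, and the drawing shows none that breaks outright. C5-S4 drops to a single bond, and so does C2-C7; S4-O6 is drawn single on both sides of the arrow. The first molecule is a chain of three heavy atoms: C5, a methylene end, is doubly bonded to S4, and S4 is singly bonded to O6. S4 carries a formal positive charge and O6 a formal negative charge, and the molecule as a whole is neutral. The second molecule is divinyl ketone, a carbonyl carbon that carries two vinyl groups. One of these vinyl groups reacts in the step as drawn: C2 is its carbon joined to the carbonyl carbon, and C7 is its methylene end. The carbonyl group and the other vinyl group stand unchanged on both sides of the arrow. The ends of the chain add across the reacting vinyl group, C5 at C2 and O6 at C7. At the saddle point the reacting atoms C2, C5, S4, O6 and C7 form a ring of five atoms, and the transition state is endo, with the carbonyl group s-cis to the reacting C2-C7 double bond. The product has a new saturated ring of five atoms, made up of three carbons, one sulfur and one oxygen. Its formal charges are gone, and C2 is a stereocentre that bears one hydrogen and the remaining carbonyl group with its vinyl group. The geometries come from B3LYP-D3(BJ)/def2-SVP; the barriers, electronic energies in the gas phase, count from the separated molecules. 4.3 kcal/mol at B3LYP-D3(BJ)/def2-SVP, 12.4 kcal/mol at B3LYP-D3(BJ)/def2-TZVP: this step's barrier moves by +8.1 kcal/mol between the two. Eight of ten of the 423 steps of its class computed alike show a move between +7.8 kcal/mol and +11.0 kcal/mol, with a median of +9.3 kcal/mol: this step lies inside that span. What to allow for on a next step of this class computed alike: 1.7 kcal/mol around the barrier at B3LYP-D3(BJ)/def2-SVP with the class's median added, as in eight of ten or more of these steps. Tried on this step: 13.6 kcal/mol expected, 12.4 kcal/mol found at B3LYP-D3(BJ)/def2-TZVP: off by 1.2 kcal/mol, inside the allowance.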